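Notes to self on this step: `COC(=O)[CH:7]=[N+:8]=[N-:2].C[C:6]#[C:5]c1ncco1>>COC(=O)[C@@H:7]1[N:8]=[N:2][C:5](c2ncco2)=[C:6]1C`. Read the groups off the drawing before anything else. C7 carries one hydrogen and the methyl ester group, and it is bonded to N8, with N2 at the end of the chain. N8 has the formal plus charge and N2 the formal minus. On the other partner, C6 and C5 share the triple bond; C6 carries a methyl group and C5 carries the oxazole ring. C7-C6 and N2-C5 are the two bonds that form. C7-N8 drops to a single bond, and C6-C5 goes from triple to double as drawn. C7, N8, N2, C5 and C6 end up in a five-membered ring.

As drawn, from left to right, this step is a 1,3-dipolar cycloaddition of a diazo compound to an alkyne.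

The forecaster reasoned that the ester group on C7 pulls electron density out of the dipole, so the dipole should behave as an electron-poor partner. The forecaster judged the oxazole to be a modestly electron-withdrawing group, and it thought the alkyne somewhat electron-poor as well. With both partners electron-poor, the orbital match should be moderate and the barrier should get no strong electronic push. The forecaster assumed that the intrinsic cost of a concerted cycloaddition with an alkyne dominates the barrier. For the reaction energy, the forecaster reasoned that two new sigma bonds replace one pi bond of the alkyne and one of the diazo system. It expected this trade to make the step exothermic.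

Time for numbers. The setting, unless another is named: electronic energy, ωB97M-V/def2-TZVP//B3LYP-D3(BJ)/def2-SVP, the gas phase, with a barrier measured from the complex of the two partners. The calculation starts from a barrier of 27.5 kcal/mol above the complex of the two partners, in electronic energy at ωB97M-V/def2-TZVP//B3LYP-D3(BJ)/def2-SVP in the gas phase. On the height of this climb, the blind forecast of 18.0 kcal/mol for the barrier in electronic energy above the complex of the two partners at ωB97M-V/def2-TZVP//B3LYP-D3(BJ)/def2-SVP in the gas phase came out 9.5 kcal/mol too low.

Now up the ladder of energy kinds, same saddle point throughout. First on the ladder comes a barrier of 27.6 kcal/mol above the complex of the two partners, in electronic energy with zero-point energy at ωB97M-V/def2-TZVP//B3LYP-D3(BJ)/def2-SVP in the gas phase. Next stands a barrier of 26.7 kcal/mol above the complex of the two partners, in enthalpy at ωB97M-V/def2-TZVP//B3LYP-D3(BJ)/def2-SVP in the gas phase. The harmonic treatment then brings a barrier of 28.3 kcal/mol above the complex of the two partners, in free energy (harmonic, 1 atm) at ωB97M-V/def2-TZVP//B3LYP-D3(BJ)/def2-SVP in the gas phase. Swapping the treatment of the low modes gives a barrier of 28.2 kcal/mol above the complex of the two partners, in free energy (low modes after Grimme, 1 atm) at ωB97M-V/def2-TZVP//B3LYP-D3(BJ)/def2-SVP in the gas phase.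

Last rung is the standard state. A standard state is the reference condition at which a free energy is quoted: a fixed pressure for a gas, a fixed molar concentration for a dissolved species. On the molar footing the calculation has a barrier of 28.3 kcal/mol above the complex of the two partners, in free energy (harmonic, 1 M) at ωB97M-V/def2-TZVP//B3LYP-D3(BJ)/def2-SVP in the gas phase, and beside it a barrier of 28.2 kcal/mol above the complex of the two partners, in free energy (low modes after Grimme, 1 M) at ωB97M-V/def2-TZVP//B3LYP-D3(BJ)/def2-SVP in the gas phase.

Now where the step leads. The geometry level alone has a -35.8 kcal/mol reaction energy between the minima at the two ends of the path, in electronic energy at B3LYP-D3(BJ)/def2-SVP in the gas phase. The path ends on a -41.5 kcal/mol reaction energy between the minima at the two ends of the path, in electronic energy at ωB97M-V/def2-TZVP//B3LYP-D3(BJ)/def2-SVP in the gas phase. The blind forecast of -45.0 kcal/mol for the reaction energy in electronic energy between the minima at the two ends of the path at ωB97M-V/def2-TZVP//B3LYP-D3(BJ)/def2-SVP in the gas phase came out 3.5 kcal/mol too low.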